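I start with what the forecaster could see. It had the two drawn structures, the list of bonds that change, and the question. It had no energy, no length and no charge from any calculation.

The reactant is `C/[C:1](O)=[C:8](/C)N[CH:5]=[O:7]`. The product is `C[C:1]1(O)[O:7][CH:5]2N[C:8]21C`. I read the bonds off these. C8-C5 forms. C1-O7 forms. C8 and C5 both sit on the same nitrogen already, so the new carbon-carbon bond closes a ring of three atoms. C1, O7, C5 and C8 then make a ring of four atoms, and the two rings share an edge. C1-C8 drops to a single bond. C5-O7 drops to a single bond. The reacting atoms themselves form a ring of four atoms at the saddle point.

Now the forecaster's reasoning. The forecaster reasoned that a product made of two small fused rings would be costly to reach. It reasoned that adding a carbon-carbon double bond across a carbon-oxygen double bond in one thermal four-centre event should be electronically disfavoured. From both points it expected a very high barrier. The forecaster thought that the hydroxyl group on C1 and the nitrogen on C8 would make the double bond rich in electrons. It expected C8 to act as the nucleophilic end and to reach for C5 ahead of the other closure. The carbon-carbon contact should therefore be the shorter of the two at the saddle point. The forecaster argued that giving up the carbon-oxygen double bond would make the step strongly uphill. It inferred that the transition state should look like the product, with both new bonds already fairly short.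

That is the expectation. I move on to the calculation, geometry before energy.

The saddle point comes out with C8-C5 at 1.59 Å and C1-O7 at 2.24 Å at the transition state. For reference, the finished bicycle has C8-C5 measuring 1.47 Å at the product end of the path and C1-O7 measuring 1.47 Å. The stationary point carries a single imaginary frequency of 727i cm-1.

How far has each bond come? I need a convention here: by bond order is meant the Wiberg bond order in the IAO basis, by charge the IAO charge, at B3LYP-D3(BJ)/def2-SVP. The calculation gives a bond order of 0.71 for C8-C5 at the transition state and a bond order of 0.24 for C1-O7. In terms of progress, C8-C5 has made 74% of its change in bond order, and C1-O7 has made 26% of its change in bond order. On the sequence, along the path C1-O7 lags behind C8-C5. As for the shape of the route, the path has a single stage.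

What do the charges do meanwhile? I look at the two atoms of the slower closure. The calculation gives 0.22 e on C1 at the reactant end of the path and -0.46 e on O7. Then, at the top, it gives 0.43 e on C1 at the transition state and -0.63 e on O7.

For the position of the saddle point I want one number for both bonds. The calculation says that the two forming bonds have made 50% of their change in bond order on average.

Now the energies. One convention for them: energies are given in electronic energy at M06-2X/def2-TZVP//B3LYP-D3(BJ)/def2-SVP in the gas phase, unless something else is named, and a barrier is counted from the minimum at the reactant end of the path. The calculation gives a 73.7 kcal/mol barrier in electronic energy above the minimum at the reactant end of the path at M06-2X/def2-TZVP//B3LYP-D3(BJ)/def2-SVP in the gas phase. For the whole step it gives a reaction energy of 38.6 kcal/mol in electronic energy between the minima at the two ends of the path at M06-2X/def2-TZVP//B3LYP-D3(BJ)/def2-SVP in the gas phase.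

I go through the guesses one at a time. On the height of the climb, the blind forecast of 52.0 kcal/mol for the barrier in electronic energy above the minimum at the reactant end of the path at M06-2X/def2-TZVP//B3LYP-D3(BJ)/def2-SVP in the gas phase came out 21.7 kcal/mol too low. On the carbon-carbon contact, the blind forecast of 1.95 Å for C8-C5 at the transition state came out 0.36 Å too long. On the carbon-oxygen contact, the forecast of 2.05 Å for C1-O7 came out 0.19 Å too short. On where the saddle point lies along the path, the blind forecast that the transition state would be late does not hold: the transition state is central.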